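`C[N-:7][N+:6]#[C:4]C(F)(F)F.CC(C)O[CH:1]=[CH2:2]`

Let us look at what sits where on the board. C4 carries the trifluoromethyl group and is triple-bonded to N6. N6 bears the formal positive charge, and its neighbour N7 bears the formal negative charge and a methyl group. On the other partner, C1 carries a hydrogen and the oxygen of the isopropyl ether, while C2 is the bare methylene end. We write the step as drawn: `C[N-:7][N+:6]#[C:4]C(F)(F)F.CC(C)O[CH:1]=[CH2:2]>>CC(C)O[C@H:1]1[C:4](C(F)(F)F)=[N:6][N:7](C)[CH2:2]1`.

The step drawn here, read from left to right, is a 1,3-dipolar cycloaddition of a nitrile imine to an alkene.

Two bonds form, C4-C1 and N7-C2. C1-C2 drops to a single bond. The product carries a five-membered ring, with C4 double-bonded to N6.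

How high should the climb be? The forecaster reasoned that this dipole would be reactive and that the alkene would be a good partner. The forecaster expected the barrier to stand somewhat above the most activated cases because the alkoxy carbon C1 would have to accept the electrophilic carbon. The forecaster assumed that an electronic energy would carry no entropic penalty.

And how far down should the step go? The forecaster reasoned that two pi bonds would be traded for two new sigma bonds. It expected the dipole to lose its charge separation and the reaction to be strongly exothermic. The forecaster thought that the trifluoromethyl and alkoxy groups would not change that much.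

Now we turn to the climb itself. The level is ωB97M-V/def2-TZVP//B3LYP-D3(BJ)/def2-SVP in the gas phase, the energies are given in electronic energy and a barrier is counted from the separated molecules, unless something else is named. The calculation gives a barrier of 8.8 kcal/mol above the separated molecules, in electronic energy at ωB97M-V/def2-TZVP//B3LYP-D3(BJ)/def2-SVP in the gas phase. The blind forecast of 12.0 kcal/mol for the barrier in electronic energy above the separated molecules at ωB97M-V/def2-TZVP//B3LYP-D3(BJ)/def2-SVP in the gas phase lies 3.2 kcal/mol over the calculated value.

Where do we put the zero? The separated molecules are one choice. The other is the minimum at the reactant end of the path, and there the calculation finds a barrier of 14.5 kcal/mol above the complex of the two partners, in electronic energy at ωB97M-V/def2-TZVP//B3LYP-D3(BJ)/def2-SVP in the gas phase. We can ask for the gap between these two zeros at the level of the geometries as well. Counted from the complex of the two partners the barrier in electronic energy at B3LYP-D3(BJ)/def2-SVP in the gas phase is 8.3 kcal/mol higher than counted from the separated molecules. Keep basis-set superposition in mind: with a double-zeta basis, partners that sit close use each other's basis functions, so the complex and the saddle point both come out a few kcal/mol too low relative to the separated molecules.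

Next we keep the geometries and change the method and basis. On the geometries optimised at B3LYP-D3(BJ)/def2-SVP, the saddle point's and those of the minima on both sides, the barrier in electronic energy above the separated molecules in the gas phase comes to 3.4 kcal/mol at B3LYP-D3(BJ)/def2-SVP, 8.2 kcal/mol at M06-2X/6-311+G(d,p), 6.4 kcal/mol at M06-2X/6-31G(d), 10.9 kcal/mol at M06-2X/def2-TZVP and 8.8 kcal/mol at ωB97M-V/def2-TZVP. Now we line these up against the geometry's own level, one at a time. Set against B3LYP-D3(BJ)/def2-SVP, M06-2X/6-31G(d)//B3LYP-D3(BJ)/def2-SVP raises the barrier, counted from the separated molecules, by 3.0 kcal/mol; both barriers are in electronic energy in the gas phase. Going on, set against B3LYP-D3(BJ)/def2-SVP, M06-2X/6-311+G(d,p)//B3LYP-D3(BJ)/def2-SVP raises the barrier, counted from the separated molecules, by 4.8 kcal/mol; both barriers are in electronic energy in the gas phase. And finally, set against B3LYP-D3(BJ)/def2-SVP, M06-2X/def2-TZVP//B3LYP-D3(BJ)/def2-SVP raises the barrier, counted from the separated molecules, by 7.5 kcal/mol; both barriers are in electronic energy in the gas phase.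

Where does the step lead? The path shows a reaction energy of -63.6 kcal/mol between the minima at the two ends of the path, in electronic energy at ωB97M-V/def2-TZVP//B3LYP-D3(BJ)/def2-SVP in the gas phase. It also shows a reaction energy of -57.5 kcal/mol between the minima at the two ends of the path, in electronic energy at B3LYP-D3(BJ)/def2-SVP in the gas phase. The separated molecules have a reaction energy of -69.1 kcal/mol between the separate, relaxed molecules of the two sides, in electronic energy at ωB97M-V/def2-TZVP//B3LYP-D3(BJ)/def2-SVP in the gas phase. The blind forecast of -48.0 kcal/mol for the reaction energy in electronic energy between the separate, relaxed molecules of the two sides at ωB97M-V/def2-TZVP//B3LYP-D3(BJ)/def2-SVP in the gas phase lies 21.1 kcal/mol over the calculated value.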